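What could the forecaster see? Only the drawn structures, the bonds that change, the level and the medium. It saw no energy, no length, no bond order. I start from the same place.

The reactant is `CC(O)C(C)C=O`. With labels the step reads `C[CH:9]([OH:7])[CH:6](C)[CH:5]=O>>C/[CH:9]=[CH:6]/C.O=[CH:5][OH:7]`. O7 is the hydroxyl oxygen and it sits on C9. C5 is the aldehyde carbon and it hangs on C6. C9 and C6 are neighbours, and each carries a methyl group. I go through the bonds one by one. C5-O7 forms. C6-C5 breaks. C9-O7 breaks. C9-C6 rises to a double bond. The products are `C/[CH:9]=[CH:6]/C` and `O=[CH:5][OH:7]`. The reacting atoms C9, O7, C5 and C6 close a ring of four atoms at the transition state. No hydrogen moves between heavy atoms in this step.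

Now the forecast. The forecaster reasoned that a four-center exchange of this kind is electronically disfavored. It expected the carbonyl carbon to help somewhat, since the lone pair on the oxygen could attack it. The forecaster thought that the methyl groups would steady the growing double bond. Even so, it expected a barrier in the range usual for forbidden four-center processes.

On geometry, the forecaster argued that both scissions should go a good way before the new bonds could pay the energy back. It therefore expected both breaking bonds to be clearly stretched at the saddle point. The stretch of the carbon-carbon bond was expected to be the greater of the two. The forecaster judged that the forming bond would still be incomplete. From stretched breaking bonds and an unfinished forming bond it concluded that the transition state should lie in the central region of the path.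

I turn to the calculation, and I take the geometry to begin with. The carbon-carbon scission comes up for checking now. The optimised structures show C6-C5 measuring 1.52 Å at the reactant end of the path and C6-C5 measuring 1.80 Å at the transition state. The forecast of 2.05 Å for C6-C5 came out 0.25 Å too long.

Next the carbon-oxygen scission. Here I find C9-O7 measuring 1.42 Å at the reactant end of the path and C9-O7 measuring 1.99 Å at the transition state. For this distance, the forecast of 1.95 Å for C9-O7 came out 0.04 Å too short, which counts as a hit. But the guess that the carbon-carbon bond would stretch more than the carbon-oxygen bond does not hold.

The forming bond completes the ring, with C5-O7 measuring 1.59 Å and C5-O7 measuring 1.34 Å at the product end of the path.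

How far along are the bonds? I need a definition: by bond order is meant the Wiberg bond order in the IAO basis, by charge the IAO charge, at B3LYP-D3(BJ)/def2-SVP. Then C5-O7 stands at 59% of its change in bond order at the transition state, and C6-C5 stands at 40% of its change in bond order. Further, C9-O7 stands at 65% of its change in bond order. On average the three forming and breaking bonds stand at 55% of their change in bond order. Where the saddle point sits on the path: the blind forecast that the transition state would be central holds: this is a central transition state.

The height remains. A convention before any energy: energies are given in electronic energy at ωB97M-V/def2-TZVP//B3LYP-D3(BJ)/def2-SVP in the gas phase, unless something else is named, and a barrier is counted from the minimum at the reactant end of the path. The reaction energy goes in as a reaction energy in electronic energy between the minima at the two ends of the path at ωB97M-V/def2-TZVP//B3LYP-D3(BJ)/def2-SVP in the gas phase that comes to 0.6 kcal/mol. The climb comes out as a 58.2 kcal/mol barrier in electronic energy above the minimum at the reactant end of the path at ωB97M-V/def2-TZVP//B3LYP-D3(BJ)/def2-SVP in the gas phase. As to that height, the blind forecast of 60.0 kcal/mol for the barrier in electronic energy above the minimum at the reactant end of the path at ωB97M-V/def2-TZVP//B3LYP-D3(BJ)/def2-SVP in the gas phase came out 1.8 kcal/mol too high, which counts as a hit.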